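The bonds that have to be made and broken are named here by the atom labels of `C[C:9]#[N+:1][CH2-:8].C[N:2](C)/[CH:3]=[CH:5]/C=O>>C[C:9]1=[N:1][CH2:8][C@@H:5](C=O)[C@@H:3]1[N:2](C)C`. As drawn, from left to right, this step is a 1,3-dipolar cycloaddition of a nitrile ylide to an alkene. Two bonds have to be made, C9-C3 and C8-C5, and no bond breaks outright. The ylide `[CH2-:8][N+:1]#[C:9]C` is a chain of three heavy atoms with a methyl group on one end. C9 bears that methyl group and is joined by a triple bond to N1, which carries the formal positive charge. N1 is bonded in turn to C8, a methylene end with the formal negative charge. The molecule is neutral overall, its two formal charges standing on adjacent atoms. The alkene `C[N:2](C)/[CH:3]=[CH:5]/C=O` has its double bond between C3 and C5. C3 holds one hydrogen and, through N2, the dimethylamino group; C5 holds one hydrogen and the formyl group. These two substituents stand trans across the double bond as drawn. The reacting atoms pair up by label: C9 of the ylide with C3 of the alkene, and C8 of the ylide with C5 of the alkene. C3-C5 drops to a single bond. The triple bond between C9 and N1 in the ylide appears as a double bond in the product, and both formal charges are gone. The three methyl groups and the formyl group are drawn the same on both sides of the arrow. New in the product is a five-membered ring of C9, N1, C8, C5 and C3, which holds one carbon-nitrogen double bond. C3 and C5 are now stereocentres: C3 bears the dimethylamino group and is bonded to C9, and C5 bears the formyl group and is bonded to the methylene carbon C8. B3LYP-D3(BJ)/def2-SVP for energies, geometries and harmonic frequencies alike, ideal gases at 298.15 K and 1 atm each; in this class two molecules meet at the saddle point, and barriers count from the separated molecules. A Gibbs free energy of activation adds to the electronic barrier the changes in zero-point energy, thermal enthalpy and, times minus the temperature, entropy. 3.6 kcal/mol in electronic energy, 17.3 kcal/mol in free energy: a correction of +13.7 kcal/mol. Two molecules become one unit at the saddle point, so free motion turns into vibration: the entropy term alone comes to +13.4 kcal/mol. Four in five of 104 counted reactions of the class show a correction from +12.6 kcal/mol to +13.8 kcal/mol, median +13.2 kcal/mol; here it lies inside that range. For a further reaction of the class: its electronic barrier plus 13.2 kcal/mol, margin 0.6 kcal/mol: enough in at least four of five counted reactions. 3.6 kcal/mol plus 13.2 kcal/mol makes 16.8 kcal/mol; computed: 17.3 kcal/mol; the gap, 0.5 kcal/mol, lies inside the margin.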